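The forecaster could see the drawn structures, the list of bonds that change, and what was being asked. It could see nothing of the calculation itself. The starting material is `NC(=O)CCO`, a primary amide with a two-carbon chain that ends in a hydroxyl group. With labels it reads `N[C:7](=O)[CH2:8][CH2:1]O`. C7 is the amide carbonyl carbon, C8 the methylene carbon next to it, C1 the carbon that carries the hydroxyl group, and H1 one of the hydrogens on C1. The products are `[CH2:8]=[CH:1]O` and `N[CH:7]=O`. To get there, C1-H1 breaks and C7-H1 forms. C7-C8 breaks as well, and C8-C1 rises to a double bond. The molecule falls into two fragments, and the hydrogen goes along with the amide fragment. The reacting atoms H1, C1, C8 and C7 form a ring of four atoms at the transition state.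

From this the forecaster reasoned toward a barrier. It reasoned that a hydrogen crossing so small a ring would travel a path poorly lined up with the orbitals it leaves and enters. It thought that the breaking of the carbon-carbon bond and the making of the new double bond would both have to be developed at the same moment. The hydroxyl group on C1 and the amide carbonyl at C7 were expected to help the transfer, but the forecaster judged that the amino lone pair would blunt the carbonyl as an acceptor. The forecaster concluded that the climb would be a high one. The forecaster argued that the bond tally would be unfavourable, and it inferred that this should push the transition state toward the product side. For the hydrogen itself, the forecaster pictured a position roughly midway between its two carbons, and it expected that position to lean toward C7.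

Now to the optimised saddle point, beginning with the hydrogen in flight. On the side of the new bond, the structure has a C7-H1 distance of 1.24 Å at the transition state, set against a C7-H1 distance of 1.12 Å at the product end of the path. For this contact, the blind forecast of 1.38 Å for C7-H1 at the transition state is 0.14 Å longer than the calculated value and counts as a hit. The old bond to C1 starts from a C1-H1 distance of 1.11 Å at the reactant end of the path, and the saddle point shows a C1-H1 distance of 1.79 Å at the transition state. The forecast of 1.42 Å for C1-H1 is 0.37 Å shorter than the calculated value. The carbon-carbon bond of the chain is the third thing to look at: the calculation finds a C7-C8 distance of 1.52 Å at the reactant end of the path and a C7-C8 distance of 1.65 Å at the transition state.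

Lengths tell one side of it, and bond orders tell how the bonding is shared out. A word on terms: by bond order is meant the Wiberg bond order in the IAO basis, by charge the IAO charge, at B3LYP-D3(BJ)/def2-SVP. At the saddle point the hydrogen carries a bond order of 0.66 for C7-H1 at the transition state and a bond order of 0.17 for C1-H1. The skeleton has a bond order of 0.75 for C7-C8 and a bond order of 1.12 for C8-C1. Put as progress, C7-H1 stands at 74% of its change in bond order, and C1-H1 stands at 82% of its change in bond order. For the chain, C7-C8 stands at 22% of its change in bond order. As to the sequence, along the path C1-H1 changes before C7-C8, and along the path the bonds change in one stage. Over the whole set, the three forming and breaking bonds have made 59% of their change in bond order on average at the transition state. On where the saddle point sits along the path, the blind forecast that the transition state would be late does not hold: the transition state is central.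

What remains is the height of the climb. For the convention, energies are given in electronic energy at ωB97M-V/def2-TZVP//B3LYP-D3(BJ)/def2-SVP in the gas phase, unless something else is named, and a barrier is counted from the minimum at the reactant end of the path. The fragmentation ends in a reaction energy in electronic energy between the minima at the two ends of the path at ωB97M-V/def2-TZVP//B3LYP-D3(BJ)/def2-SVP in the gas phase that comes to 21.8 kcal/mol. A second functional on the same geometries gives a 93.0 kcal/mol barrier in electronic energy above the minimum at the reactant end of the path at M06-2X/def2-TZVP//B3LYP-D3(BJ)/def2-SVP in the gas phase. The saddle point stands at a 92.2 kcal/mol barrier in electronic energy above the minimum at the reactant end of the path at ωB97M-V/def2-TZVP//B3LYP-D3(BJ)/def2-SVP in the gas phase. The blind forecast of 78.0 kcal/mol for the barrier in electronic energy above the minimum at the reactant end of the path at ωB97M-V/def2-TZVP//B3LYP-D3(BJ)/def2-SVP in the gas phase lies 14.2 kcal/mol under the calculated value.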